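Question: for the reaction `O=C[C:5]1=[CH:7][C:2](=O)[C@H:3]1F>>O=C/[C:5]([CH:7]=[C:2]=O)=[CH:3]/F`, which bonds change at the reacting atoms, and how high is the barrier to that change?

Answer: C3 carries the fluorine and one hydrogen, and it is bonded to C2 and C5. C2 is the carbonyl carbon of the ring ketone, so C3 stands directly next to the carbonyl group. C5 carries the formyl group and is doubly bonded to C7. C7 carries one hydrogen and is singly bonded to C2. These four carbons make up a four-membered ring, a cyclobutenone, with three single bonds and one double bond in it.

The product has no ring. Its carbon skeleton is an open chain: C2 is doubly bonded to its oxygen and doubly bonded to C7, C7 is singly bonded to C5, and C5 is doubly bonded to C3. The formyl group is still on C5, and the fluorine and the hydrogen are still on C3.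

Setting the two drawings side by side shows what happens. C2-C3 breaks, and it is the one bond lost outright. The ring opens there, so C2 and C3 become the two ends of the chain. C2-C7 rises to a double bond, which turns the ring ketone into a ketene. C5-C3 rises to a double bond, and C7-C5 drops to a single bond. No new pair of atoms becomes bonded: these three are ring bonds that remain with a changed order. C3 is a stereocentre in the reactant and carries a double bond in the product, where the fluorine and the formyl group stand on opposite sides of C5-C3.

No structure was relaxed in a solvent: each number there rests on single points at the gas-phase geometries and is set against the gas phase; energies are electronic, at B3LYP-D3(BJ)/def2-SVP, the barrier counted from the minimum at the reactant end of the path; 0.5 kcal/mol or less counts as about the same.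

For this ring opening the calculation finds a barrier of 32.1 kcal/mol in the gas phase.

With the conductor-like model, acetonitrile raises the barrier by 1.8 kcal/mol; toluene raises it by 1.0 kcal/mol.

With SMD, acetonitrile raises the barrier by 2.7 kcal/mol; toluene raises it by 1.7 kcal/mol.

For acetonitrile SMD leaves the barrier 0.9 kcal/mol above the conductor-like model's, the larger of the two gaps between the models.

Charges are IAO charges.

The labelled atoms are C2, the carbonyl carbon of the ring; C3, the carbon with the fluorine; C5, the carbon with the formyl group; and C7, the ring carbon with one hydrogen, and the bonds that change at them are C2-C3, C2-C7, C5-C3 and C7-C5.

At the transition state the labelled atoms bear about as much charge, signs aside, as at the reactant end of the path.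

Of every 100 steps computed alike whose labelled atoms bear about as much charge, signs aside, at the transition state, acetonitrile in the conductor-like model lowers the barrier in 51, leaves it about the same in 33 and raises it in 16: this step is one of the 16 with the higher barrier; in SMD acetonitrile raises this step's barrier.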